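The forecaster saw the drawn structures, the two bonds that change, the level of theory and the medium, and none of the computed numbers. The reaction is `[SH-:9].CC(=O)[CH2:8][Br:1]>>CC(=O)[CH2:8][SH:9].[Br-:1]`. The drawing shows an anion with its formal charge on sulfur and a ketone whose methylene carbon C8 stands between the carbonyl carbon and Br1. S9-C8 forms and C8-Br1 breaks, and the formal charge ends on the bromide that departs. Partner A is `[SH-:9]`, which bears S9, and partner B is `CC(=O)[CH2:8][Br:1]`, which bears Br1 and C8.

The forecaster pictured the sulfur approaching C8 from the side opposite the bromine. The forecaster reasoned that the neighbouring carbonyl group would draw electron density from C8 and would take up part of the negative charge arriving at that carbon. It reasoned that this sharing of charge should make the climb easier than for a plain primary alkyl bromide. The polarizable sulfur anion was thought to suit this carbon centre, and the bromide was expected to leave readily. The forecaster assumed that the anion would already lie close to the substrate in the complex from which the barrier is counted. For the geometry, the forecaster argued that such a nucleophile, such a leaving group and a stabilised carbon should place the transition state centrally on the path. It reasoned that both partial bonds should stand stretched beyond their ordinary lengths.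

The geometry of the optimised saddle point comes before any energy. The three reacting atoms enclose an angle S9-C8-Br1 of 177° at the transition state. On the side of the nucleophile the optimised structure has S9-C8 at 2.66 Å at the transition state, to be set against S9-C8 at 1.84 Å at the product end of the path. For this contact, the blind forecast of 2.52 Å for S9-C8 at the transition state is 0.14 Å shorter than the calculated value and counts as a hit. On the side of the leaving group the calculation finds C8-Br1 at 2.30 Å, against C8-Br1 at 1.98 Å at the reactant end of the path. The blind forecast of 2.42 Å for C8-Br1 at the transition state is 0.12 Å longer than the calculated value and counts as a hit.

The cost of reaching this geometry is the next question, and it needs a convention: unless something else is named, an energy here is a free energy (low modes after Grimme, 1 atm) at M06-2X/def2-TZVP on geometries from B3LYP-D3(BJ)/ma-def2-SVP (with p functions on hydrogen) in a conductor-like polarizable continuum model of acetonitrile, and a barrier is counted from the complex of the two partners; the geometries were optimised in that medium too. The functionals tried on the same structures spread out as follows: on the geometries optimised at B3LYP-D3(BJ)/ma-def2-SVP (with p functions on hydrogen), the saddle point's and those of the minima on both sides, the barrier in free energy (low modes after Grimme, 1 atm) above the complex of the two partners in a conductor-like polarizable continuum model of acetonitrile comes to 4.3 kcal/mol at B3LYP-D3(BJ)/ma-def2-SVP (with p functions on hydrogen), 3.1 kcal/mol at B3LYP-D3(BJ)/def2-TZVP, 5.3 kcal/mol at PBE0-D3(BJ)/def2-TZVP, 10.9 kcal/mol at ωB97X-D/def2-TZVP and 8.5 kcal/mol at M06-2X/def2-TZVP. Concerning the height of the climb, the blind forecast of 9.5 kcal/mol for the barrier in free energy (low modes after Grimme, 1 atm) above the complex of the two partners at M06-2X/def2-TZVP//B3LYP-D3(BJ)/ma-def2-SVP (with p functions on hydrogen) in a conductor-like polarizable continuum model of acetonitrile lies 1.0 kcal/mol over the calculated value and counts as a hit. Between the two ends of the path lies a reaction energy in free energy (low modes after Grimme, 1 atm) between the minima at the two ends of the path at M06-2X/def2-TZVP//B3LYP-D3(BJ)/ma-def2-SVP (with p functions on hydrogen) in a conductor-like polarizable continuum model of acetonitrile that comes to -30.2 kcal/mol.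

How far the two bonds have come at the saddle point is read from bond orders; by bond order is meant the Wiberg bond order in the IAO basis, by charge the IAO charge, at B3LYP-D3(BJ)/ma-def2-SVP (with p functions on hydrogen). The saddle point shows S9-C8 with a bond order of 0.28 at the transition state and C8-Br1 with a bond order of 0.58. In terms of progress, on average the two forming and breaking bonds stand at 33% of their change in bond order. The movement of charge between the fragments is also available: partner A has given up 0.40 e of charge at the transition state. On the place of the saddle point along the path, the blind forecast that the transition state would be central does not hold: this is an early transition state.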